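`CCC[C@@](Cn1cnc[n:4]1)([OH:3])[C:5](c1ccc(Cl)cc1)=[O:2].[IrH+:9]1<-2<-3<-4<-5(<-[NH:7](CC[O:8]1)C)<-[c-]1(C)[c]5([c]2([c]4([c]13C)C)C)C`

Look first at what stays put across the step: the triazole ring, the propyl chain, the hydroxyl group with H3 and the chlorophenyl ring. Here is the step itself, a ketone meeting an iridium hydride: `CCC[C@@](Cn1cnc[n:4]1)([OH:3])[C:5](c1ccc(Cl)cc1)=[O:2].[IrH+:9]1<-2<-3<-4<-5(<-[NH:7](CC[O:8]1)C)<-[c-]1(C)[c]5([c]2([c]4([c]13C)C)C)C>>CCC[C@@](Cn1cnc[n:4]1)([OH:3])[C@@H:5](c1ccc(Cl)cc1)[OH:2].[Ir+:9]1<-2<-3<-4<-5([N:7](C)CC[O:8]1)<-[c-]1([c]2(C)[c]3([c]4([c]15C)C)C)C`

An arrow in the drawing shows a ligand atom that lends electrons to the metal, and arrows from neighbouring carbons stand together for one side-on hold. What sits on the metal? At the start Ir9 holds pentamethylcyclopentadienyl and an amino alkoxide. Ir9 also holds H9, and N7 holds H7 as well as a methyl group. A neural network potential named OrbMol v2 gave both energies and geometries. The whole is neutral, as the charges drawn on the metal and on its ring cancel. What happens here? As drawn, the step is a transfer of two hydrogens, one from iridium and one from nitrogen, to a carbonyl group. By the drawing, C5-H9 and O2-H7 form while Ir9-H9 and N7-H7 break. At the start and at the end the two drawn molecules lie together as a single complex.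

The forecaster saw the structures, the type of step, the method and a remark on the start, but no number. The forecaster reasoned that the donating methylated ring and the anionic oxygen O8 made the hydride on Ir9 rich in electrons, while coordination to the metal made H7 on N7 acidic. It judged that this pointed to a concerted transfer through a six-membered arrangement of H9, Ir9, N7, H7, O2 and C5, with the ketone staying off the metal. The forecaster took C5 to be activated by the neighbouring carbon bearing the hydroxyl and triazolylmethyl groups and by the chlorinated aryl ring, and allowed H3 some help through hydrogen bonding, although the crowded quaternary centre opposed this. It reasoned that the starting contact between H7 and O2 already held the partners together and counted in the minimum, which argued for a modest barrier. The hydride was expected to move first and the proton late, leaving the new bond to carbon still long and the bond to iridium stretched only a little at the saddle point. The forecaster judged the product, an amido complex eased by donation from nitrogen and by contact with the new alcohol, to lie slightly downhill, the new bonds to carbon and oxygen roughly paying for the lost carbonyl pi bond and metal bonds.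

Now to the calculation. OrbMol v2 approximates ωB97M-V/def2-TZVPD; a small network trained at that level on like steps corrected its electronic energies. Zero-point energy is not part of the electronic energies, and a hydrogen moves in this step. Counting starts at the starting form, in gas-phase electronic energy. The step has a barrier of 19.8 kcal/mol. The barrier starts from one conformer and arrangement of the partners, and a lower one is not ruled out. The step ends 5.4 kcal/mol below its start. How did the forecast fare on energy? The forecast of 9.0 kcal/mol for the barrier proved 10.8 kcal/mol too low, and on the end minus the start the forecaster offered -3.0 kcal/mol, which is 2.4 kcal/mol too high.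

Where does the hydride stand at the saddle point? The hydride still bridges metal and carbon at the saddle point, nearer to carbon, while the proton is on the move. C5-H9 is 1.21 Å at the saddle point and 1.10 Å after the step, and the guess for C5-H9 in the transition state, 1.55 Å, came out 0.34 Å too long. Ir9-H9 goes from 1.60 Å before the step to 1.99 Å in the transition structure, and the forecast of 1.72 Å for Ir9-H9 at the saddle point lay 0.27 Å too short. At the transition state the angle Ir9-H9-C5 comes to 148°. And the proton? N7-H7 is 1.01 Å before the step and 1.18 Å in the transition state, and O2-H7 is 0.97 Å after the step. The saddle-point length of O2-H7 is left out, as the method fixes it less well. What of the carbonyl group? O2-C5 goes from 1.22 Å through 1.33 Å in the transition state to 1.41 Å. What of the chelate on the metal? Ir9-N7 goes from 2.17 Å before the step to 2.10 Å in the transition state and to 1.93 Å after the step, and Ir9-O8 goes from 2.07 Å before the step to 2.02 Å at the transition state and to 2.00 Å after the step. And the hydroxyl hydrogen H3? The contact H3···N4 runs from 3.4 Å before the step to 2.9 Å in the transition state and to 2.0 Å after the step.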